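In `O=[C:7]=[C:6](Cl)Cl.CCC(C)(C)[C:1]#[CH:3]>>CCC(C)(C)[C:1]1=[CH:3][C:7](=O)[C:6]1(Cl)Cl` two bonds have to form, C6-C1 and C7-C3. Both join the ketene `O=[C:7]=[C:6](Cl)Cl` to the alkyne `[CH:3]#[C:1]C(C)(C)CC`. C6 carries the two chlorine atoms and C7 carries the oxygen, while C1 carries the alkyl group and C3 the hydrogen. C6-C7 drops to a single bond, and C3-C1 is drawn triple on the left and double on the right. The product `CCC(C)(C)C1=CC(=O)C1(Cl)Cl` is drawn with a four-membered ring. The drawing settles which atom pairs with which; how far each bond has come at the transition state is for the calculation to say.

This is the ethyl member of a pair. In the other member the alkyne is `[CH:3]#[C:1]C(C)(C)C(F)(F)F`, with a trifluoromethyl group in the place of the ethyl group, and the ketene stays as it is. The varied group is on no reacting atom but on a neighbour of one: it is attached to the carbon that carries the two methyl groups, and that carbon is bonded to C1. What does a change at that distance do to the barrier? Does it reach the two new bonds alike, and does it reach the charges on the reacting atoms? Where does each step end?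

Energies are given in electronic energy at ωB97M-V/def2-TZVP//B3LYP-D3(BJ)/def2-SVP in the gas phase and a barrier is counted from the separated molecules, unless something else is named. Between the two alkynes, going from the trifluoromethyl member to the ethyl member lowers the barrier in electronic energy above the separated molecules at ωB97M-V/def2-TZVP//B3LYP-D3(BJ)/def2-SVP in the gas phase by 3.9 kcal/mol, from 16.7 kcal/mol to 12.8 kcal/mol.

Now each transition state. The varied group stands on the C1 side of the alkyne. The bond to ask about next is C6-C1, and then C7-C3. Which of the two has come further in each member? The bond orders are of Wiberg's kind, in the IAO basis and the charges are IAO charges, at B3LYP-D3(BJ)/def2-SVP. At the transition state of the trifluoromethyl member, C7-C3 is further along than C6-C1, and C7-C3 is further along than C6-C1 at the transition state of the ethyl member. Along the path, the transition state is early in both members. Bond by bond and atom by atom, the two members are about the same in the share of its change in bond order that C6-C1 has made, the share of its change in bond order that C7-C3 has made, the charge on C6, the charge on C7 and the charge on C1, all at the transition state.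

C3 remains open. At C3, the alkyne carbon that carries the hydrogen, the charge on C3 at the transition state of the ethyl member, -0.19 e, is more negative than that at the transition state of the trifluoromethyl member, -0.16 e.

What remains is the end of the step, the product set against the starting molecules. The reaction energy in electronic energy between the separate, relaxed molecules of the two sides at ωB97M-V/def2-TZVP//B3LYP-D3(BJ)/def2-SVP in the gas phase for the trifluoromethyl member, -56.5 kcal/mol, and that for the ethyl member, -56.9 kcal/mol, are about the same.

One comparison is left, at the method that supplied the geometries. The barrier in electronic energy above the separated molecules at B3LYP-D3(BJ)/def2-SVP in the gas phase for the trifluoromethyl member, 9.7 kcal/mol, is higher than that for the ethyl member, 6.1 kcal/mol.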